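The forecaster thought at once of a thermal syn elimination through a ring. Let me follow that before I touch any number.

I start with the structure, `CCC[C@H:9]([CH3:7])[O:2][C:5](SC)=[S:1]`. C9 carries the oxygen O2. O2 is bonded to C5. C5 carries the thiocarbonyl sulfur S1 and a methylthio group. Next to C9 sits the methyl carbon C7, and H7 is one of its hydrogens. The products are `[CH2:7]=[CH:9]CCC` and `CS[C:5](=[O:2])[SH:1]`. I read off the changes. H7-S1 forms. H7-C7 breaks. C9-O2 breaks. C7-C9 rises to a double bond. O2-C5 rises to a double bond. C5-S1 drops to a single bond. I count the atoms involved: S1, H7, C7, C9, O2, C5. Six atoms, closed into a ring.

Now the forecaster's reasoning. The forecaster pictured S1 as an internal base that would pull H7 off C7. It reasoned that a hydrogen on a primary carbon should be bound somewhat more strongly, and that the terminal alkene should push the barrier slightly up. It reasoned that the secondary carbon C9 should help the carbon-oxygen cleavage by stabilising partial positive charge. The forecaster judged the sulfur base soft and the ring reasonably relaxed, so it expected all changes to happen in one pericyclic-like event. On the geometry, the forecaster expected the carbon-oxygen cleavage to run further than the hydrogen transfer. The hydrogen was expected to be roughly midway between its two partners. The forecaster concluded that the transition state should lie near the middle of the path.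

That is the forecast. I move on to the calculation, and I take geometry before energy.

I look at the breaking bond to oxygen. The optimised reactant has C9-O2 at 1.47 Å at the reactant end of the path. At the saddle point I find C9-O2 at 2.14 Å at the transition state. On this distance, the forecast of 2.05 Å for C9-O2 came out 0.09 Å too short, which counts as a hit.

Next the hydrogen. It starts with H7-C7 at 1.10 Å at the reactant end of the path. The saddle point shows H7-C7 at 1.22 Å at the transition state. The forecast of 1.36 Å for H7-C7 came out 0.14 Å too long, which counts as a hit. On the other side of the hydrogen the calculation has H7-S1 at 1.86 Å. In the product this contact ends as H7-S1 at 1.36 Å at the product end of the path. Along the carbon edge of the ring there is an angle H7-C7-C9-O2 of 15° at the transition state.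

Lengths are one measure. I want bond orders too, and I need a convention for them: the charges are IAO charges and the bond orders are of Wiberg's kind, in the IAO basis, at B3LYP-D3(BJ)/def2-SVP. For the carbon-oxygen bond, C9-O2 has covered 70% of the way to its product bond order at the transition state. For the carbon-hydrogen bond, H7-C7 has covered 35% of the way to its product bond order. For the new bond to sulfur, H7-S1 has covered 30% of the way to its product bond order. By both lengths and bond orders, the hydrogen is still on the C7 side of the roughly midway position that the forecaster expected. Side by side, the bond order of H7-C7 at the transition state, 0.62, is larger than that of C9-O2, 0.26. The three bonds that only shift their order come next. I note a bond order of 1.31 for C7-C9 at the transition state, a bond order of 1.53 for O2-C5 and a bond order of 1.29 for C5-S1.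

What about the sequence along the path? Along the path C9-O2 changes before H7-C7. Also, along the path H7-C7 and H7-S1 change together. And the path has a single stage. The spread among the bonds is condensed into a synchronicity of 0.72 at the transition state.

A quick look at charge on the leaving oxygen. It goes from -0.31 e on O2 at the reactant end of the path to -0.44 e on O2 at the transition state. C9 has 0.11 e on C9 at the reactant end of the path and 0.11 e on C9 at the transition state.

Where does the saddle point sit overall? On average the three forming and breaking bonds stand at 45% of their change in bond order. On the position, the blind forecast that the transition state would be central holds: the saddle point is central.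

Now I need energies. The convention comes here: energies are given in electronic energy at M06-2X/def2-TZVP//B3LYP-D3(BJ)/def2-SVP in the gas phase, unless something else is named, and a barrier is counted from the minimum at the reactant end of the path. From end to end the step has a reaction energy of 8.1 kcal/mol in electronic energy between the minima at the two ends of the path at M06-2X/def2-TZVP//B3LYP-D3(BJ)/def2-SVP in the gas phase. One question is left: how high is the climb? The computed path has a barrier in electronic energy above the minimum at the reactant end of the path at M06-2X/def2-TZVP//B3LYP-D3(BJ)/def2-SVP in the gas phase that comes to 39.0 kcal/mol. Against that value, the blind forecast of 38.0 kcal/mol for the barrier in electronic energy above the minimum at the reactant end of the path at M06-2X/def2-TZVP//B3LYP-D3(BJ)/def2-SVP in the gas phase came out 1.0 kcal/mol too low, which counts as a hit.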